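`O=[C:4]=[CH:9]C(F)(F)F.Fc1cc(F)cc([CH:1]=[O:7])c1`

Look first at what sits on the reacting atoms. C9 carries a trifluoromethyl group and one hydrogen, and it is double-bonded to C4, the middle carbon of the ketene, which also holds the ketene oxygen. C1 is the aldehyde carbon: it carries one hydrogen, is double-bonded to O7, and sits on a phenyl ring with two fluorines on it. The reaction as drawn is `O=[C:4]=[CH:9]C(F)(F)F.Fc1cc(F)cc([CH:1]=[O:7])c1>>O=[C:4]1[C@@H:9](C(F)(F)F)[C@@H:1](c2cc(F)cc(F)c2)[O:7]1`. The step drawn here, read from left to right, is a [2+2] cycloaddition of a ketene with a carbonyl compound to a beta-lactone. Two bonds form, C9-C1 and C4-O7. C9-C4 drops to a single bond, and C1-O7 drops to a single bond. The lactone in the product is a four-membered ring, with the trifluoromethyl group and the difluorophenyl ring on neighbouring ring carbons.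

From the structures the forecaster reasoned that C4 would be the most electrophilic site and that O7 would attack it. It expected C9 to take up enolate-like negative charge and C1 to take up positive charge once that attack was under way. The carbon-oxygen bond should therefore form ahead of the carbon-carbon bond. The forecaster pictured two stages inside one step, with a single transition state and the ring closure running downhill behind it. It judged that the transition state should be central, midway between the complex and the lactone. For the barrier the forecaster reasoned that the trifluoromethyl group would activate C4 and deactivate C9, and that the two ring fluorines would make the aldehyde a weaker donor. It then guessed a figure for that barrier from the complex.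

Now to the calculation, and to the four atoms C4, O7, C9 and C1. Unless something else is named, an energy here is an electronic energy at B3LYP-D3(BJ)/def2-SVP in the gas phase, and a barrier is counted from the complex of the two partners, and bond orders are Wiberg bond orders in the IAO basis and charges are IAO charges. Take C9-C1 and C4-O7 at the opening of the stretch in which they change. At 2% of the stretch of the path in which the bonds change the electronic energy at B3LYP-D3(BJ)/def2-SVP in the gas phase is 15.4 kcal/mol above the complex of the two partners, with C9-C1 at 2.67 Å (bond order 0.03), C4-O7 at 2.18 Å (0.10).

Where on the path does the transition state lie? The transition state comes at 33% of the stretch of the path in which the bonds change. The blind forecast that the transition state would be central holds: the two forming bonds have made 41% of their change in bond order at the transition state, on average: by that measure (under 40% early, over 60% late) it is central; where it lies on the way, in per cent of the stretch, is another measure.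

How high is the transition state? The calculation gives a barrier in electronic energy above the complex of the two partners at ωB97M-V/def2-TZVP//B3LYP-D3(BJ)/def2-SVP in the gas phase that comes to 31.0 kcal/mol. Next to it stands a barrier in electronic energy above the complex of the two partners at B3LYP-D3(BJ)/def2-SVP in the gas phase that comes to 27.7 kcal/mol. The blind forecast of 27.0 kcal/mol for the barrier in electronic energy above the complex of the two partners at B3LYP-D3(BJ)/def2-SVP in the gas phase was 0.7 kcal/mol too low, which counts as a hit.

Now the two new bonds, C4-O7 and C9-C1. At the transition state, C9-C1 is less advanced than C4-O7. C4-O7 reaches half of its change at 30% of the stretch of the path in which the bonds change, and C9-C1 reaches half of its change at 46% of that stretch. The blind forecast that C4-O7 would change before C9-C1 along the path has the numbers leaning in its favour: they put C4-O7 ahead, though not by enough on every measure for a firm call.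

And the shape of the path? The forecast that the path would run in two stages does not hold: the path has a single stage.

Beyond the transition state, the bonds to read are again C9-C1 and C4-O7. At 51% of the stretch of the path in which the bonds change the electronic energy at B3LYP-D3(BJ)/def2-SVP in the gas phase is 24.4 kcal/mol above the complex of the two partners, with C9-C1 at 2.18 Å (bond order 0.54), C4-O7 at 1.46 Å (0.82). The point at 51% of that stretch is not the path's end: its energy stands 45.2 kcal/mol above the minimum at the product end of the path. The calculation finds a reaction energy of -20.8 kcal/mol in electronic energy between the minima at the two ends of the path at B3LYP-D3(BJ)/def2-SVP in the gas phase.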